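Which bonds change in the step `c1ccc(S[C:1]([O:9][CH2:3][CH:7]=[CH2:5])=[S:4])nc1>>c1ccc(S[C:1](=[O:9])[S:4][CH2:5][CH:7]=[CH2:3])nc1`, where does this step stand in its class, and what margin belongs on a further step of that class?

S4-C5 has to be made and O9-C3 has to be broken. The step drawn here, read from left to right, is a [3,3] rearrangement of an O-allylic thiono compound to the S-allylic thiolo compound, drawn as one step.

The reactant carries its allyl chain on oxygen. C1 has a double bond to S4, a single bond to O9 and a single bond to a further sulfur, and that sulfur bears a pyridine ring at the carbon next to the ring nitrogen. O9 holds the methylene carbon C3, C3 is joined to C7, which carries one hydrogen, and C7 has a double bond to the methylene end C5.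

The product is an isomer with the allyl chain on sulfur. C1 is now a carbonyl carbon, doubly bound to O9 and singly bound to S4 and to the sulfur with the pyridine ring. S4 holds C5, and C3 is the methylene end of the chain.

The new bond S4-C5 ties sulfur to the carbon at the far end of the chain from O9. C1-O9 rises to a double bond and S4-C1 drops to a single bond. C3-C7 rises to a double bond and C7-C5 drops to a single bond.

All energies are electronic energies in the gas phase; reaction energies are differences between the reactant and the product, each at its lowest located minimum; only the level of the energy changes: the geometries are those of B3LYP-D3(BJ)/def2-SVP. This step's reaction energy is -13.6 kcal/mol at M06-2X/def2-TZVP and -14.5 kcal/mol at ωB97M-V/def2-TZVP; that is a shift of -0.9 kcal/mol. Over 344 counted steps of this class, the same change of level shifts the reaction energy by -1.4 kcal/mol in the median, by -1.8 kcal/mol to -1.1 kcal/mol in eight of ten; this step is among those counted and lies over that span. For a further step in this class, the class's rule gives its reaction energy at ωB97M-V/def2-TZVP as the one at M06-2X/def2-TZVP less 1.4 kcal/mol, usually to within 0.4 kcal/mol, as far as that span reaches from the median; that margin is on the change of level alone. Applied to this step, the rule turns -13.6 kcal/mol into -15.0 kcal/mol (less 1.4 kcal/mol); the calculation at ωB97M-V/def2-TZVP has -14.5 kcal/mol; 0.5 kcal/mol apart, outside the margin.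

How often such an estimate holds was counted on some computed cases of the class; for further cases it may hold less often.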